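Question: for the step `C[BH-:8](C)[O+:6]=[C:2]1CCCC1>>C[B:8](C)[O:6][CH:2]1CCCC1`, how high is the barrier and what does the transition state look like?

The forecaster saw the structures, the bonds that change, the level, the medium and what was asked; it saw no number of the calculation.

The structures give this much. On the left of the arrow, B8 bears two methyl groups and H8, carries a formal negative charge and is bound to O6. O6 carries a formal positive charge and is double-bonded to C2. The carbon ring in the drawing has five members. On the right of the arrow, the former H8 stands on C2, and B8 and O6 bear no formal charge.

The step drawn here, read from left to right, is a hydride shift from boron to carbon in the Lewis adduct of a borane and a carbonyl compound.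

H8-C2 forms, B8-H8 breaks, and C2-O6 drops to a single bond.

The forecaster reasoned that H8 already stood within reach of a positively polarised C2, and it expected that to ease the climb. The two alkyl groups on B8 should make H8 more hydridic, and C2 should rehybridise readily within its ring. One cost was expected too: boron would have to pass through a planar geometry poor in electrons. The forecaster judged that the step should be strongly exothermic, with charge separation quenched and a weak boron-hydrogen bond traded for a stronger carbon-hydrogen bond. It reasoned that this pull and that cost should balance at one figure for the barrier. It concluded that a step of this kind should have an early transition state. The forecaster expected B8-H8 to be stretched only slightly from its normal length at that point, and it expected H8-C2 to be still well short of a formed bond; it guessed a figure for each.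

The calculation locates a saddle point with a single imaginary frequency of 344i cm-1, and the path has a single stage. Of the stretching of the two forming and breaking bonds in the imaginary mode, H8-C2 makes up 98%.

For the new bond, the product has H8-C2 at 1.10 Å at the product end of the path and the saddle point has H8-C2 at 1.92 Å at the transition state. The forecast of 1.45 Å for H8-C2 is 0.47 Å shorter than the calculated value.

For the bond to boron, the reactant has B8-H8 at 1.23 Å at the reactant end of the path and the saddle point has B8-H8 at 1.26 Å at the transition state. The forecast of 1.35 Å for B8-H8 is 0.09 Å longer than the calculated value and counts as a hit.

How high does that saddle point stand? Unless something else is named, an energy here is an enthalpy at ωB97M-V/def2-TZVP on geometries from B3LYP-D3(BJ)/def2-SVP in the gas phase, and a barrier is counted from the minimum at the reactant end of the path. The step as a whole comes with a reaction energy of -34.7 kcal/mol in enthalpy between the minima at the two ends of the path at ωB97M-V/def2-TZVP//B3LYP-D3(BJ)/def2-SVP in the gas phase. The climb itself is next. On the geometries optimised at B3LYP-D3(BJ)/def2-SVP, the saddle point's and those of the minima on both sides, the barrier in enthalpy above the minimum at the reactant end of the path in the gas phase comes to 12.3 kcal/mol at B3LYP-D3(BJ)/def2-SVP, 10.7 kcal/mol at PBE0-D3(BJ)/def2-SVP, 12.1 kcal/mol at ωB97X-D/def2-SVP, 11.9 kcal/mol at ωB97X-D/def2-TZVP and 11.4 kcal/mol at ωB97M-V/def2-TZVP. The blind forecast of 10.0 kcal/mol for the barrier in enthalpy above the minimum at the reactant end of the path at ωB97M-V/def2-TZVP//B3LYP-D3(BJ)/def2-SVP in the gas phase lies 1.4 kcal/mol under the calculated value and counts as a hit.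

What remains is the look of the transition state. The charges are IAO charges and the bond orders are of Wiberg's kind, in the IAO basis, at B3LYP-D3(BJ)/def2-SVP. The two bonds that form and break stand at a bond order of 0.11 for H8-C2 at the transition state and a bond order of 0.78 for B8-H8. Around them, the saddle point has a bond order of 1.43 for C2-O6 and a bond order of 0.51 for B8-O6. H8-C2 has made 11% of its change in bond order, and B8-H8 has made 17% of its change in bond order. On average the two forming and breaking bonds stand at 14% of their change in bond order, alongside a synchronicity of 0.78 at the transition state. The blind forecast that the transition state would be early holds: this is an early transition state.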